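`c1ccc([C:3]#[N+:5][CH2-:1])cc1.FC(F)(F)C[C:2]#[CH:4]>>FC(F)(F)C[C:2]1=[CH:4][C:3](c2ccccc2)=[N:5][CH2:1]1`

`c1ccc([C:3]#[N+:5][CH2-:1])cc1.FC(F)(F)OC[C:2]#[CH:4]>>FC(F)(F)OC[C:2]1=[CH:4][C:3](c2ccccc2)=[N:5][CH2:1]1`

The two reactions shown share their class: either one, taken from left to right as drawn, is a 1,3-dipolar cycloaddition of a nitrile ylide to an alkyne.

Same in both: the nitrile ylide on the left and every bond change. The ylide is a three-atom chain: the methylene end C1 with the formal negative charge, then N5 with the formal positive charge, then C3, which carries the phenyl ring. N5 and C3 are joined by a triple bond. Beside it stands a terminal alkyne, with C4 as the end carbon, still bearing its hydrogen, and C2 as the inner carbon, bearing a methylene.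

The right-hand side of each reaction is one uncharged molecule, built on a five-membered ring with one nitrogen in it. New on the right are C3-C4 and C1-C2: both bonds form, and they join the two ends of the ylide chain to the two alkyne carbons, which closes the ring. C4-C2, triple on the left, is a double bond on the right, and the ylide's carbon-nitrogen triple bond is a double bond there too. No link between two atoms is gone.

The changed group hangs on the methylene. In the trifluoromethyl member that methylene carries a trifluoromethyl group; in the trifluoromethoxy member it carries a trifluoromethoxy group, bound through its oxygen. On the left, C2 is an alkyne carbon; on the right, it is a ring carbon holding C1-C2 and the double bond to C4. On both sides the methylene stands next to C2, and the changed group sits one atom further off, on the methylene.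

Two reaction energies within 1.0 kcal/mol of each other are too close to call; otherwise the more negative one is named as the lower; at neither level is a structure relaxed again: reactants and products stand as optimised at B3LYP-D3(BJ)/def2-SVP; neither the kind of energy nor the medium changes: each number is an electronic reaction energy in the gas phase; both reaction energies are defined alike: the difference between the separate, relaxed molecules of the two sides, with the left-hand side subtracted.

The reaction energies at B3LYP-D3(BJ)/def2-SVP are -95.6 kcal/mol (the trifluoromethyl member) and -96.7 kcal/mol (the trifluoromethoxy member); the trifluoromethoxy member's reaction energy is the lower of the two, by 1.1 kcal/mol.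

The trifluoromethyl member's reaction energy at ωB97M-V/def2-TZVP amounts to -97.9 kcal/mol, the trifluoromethoxy member's to -99.1 kcal/mol; the two differ by 1.2 kcal/mol, with the trifluoromethoxy member the lower.

The difference, the trifluoromethoxy member's reaction energy less the trifluoromethyl member's, is what a formal exchange would cost or give: the trifluoromethoxy member's reaction forwards together with the trifluoromethyl member's backwards.

As the level changes, the trifluoromethyl member's reaction energy shifts by -2.3 kcal/mol, the trifluoromethoxy member's by -2.4 kcal/mol; the difference reads -1.1 kcal/mol at B3LYP-D3(BJ)/def2-SVP and -1.2 kcal/mol at ωB97M-V/def2-TZVP and so changes by 0.1 kcal/mol.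

For this class the count runs over 175 pairs, which draw on 187 reactions: a pair's difference changes by a median of 0.3 kcal/mol, against 2.7 kcal/mol for a reaction energy alone, both as sizes; in eight pairs out of ten the change is 0.8 kcal/mol or less; a lower member is named at B3LYP-D3(BJ)/def2-SVP in 99 pairs; at ωB97M-V/def2-TZVP that member stays lower in 86, gives way in none, and the call is too close in 13; this pair was itself counted.

If the pair is a new one of this class, take the difference at ωB97M-V/def2-TZVP to be its value at B3LYP-D3(BJ)/def2-SVP: within 0.8 kcal/mol of that value eight times out of ten; in 86 of the 99 ranked pairs the lower member stays the same; the 0.3 kcal/mol of a difference compares with 2.7 kcal/mol for a reaction energy on its own: at least double; the accuracy of either level is not what these counts test.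

The rule, applied to this pair, misses by 0.1 kcal/mol, within the 0.8 kcal/mol allowed; and the trifluoromethoxy member keeps the lower reaction energy from B3LYP-D3(BJ)/def2-SVP to ωB97M-V/def2-TZVP.

How often such an estimate holds was counted on some computed cases of the class; for further cases it may hold less often.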